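`N#C[C:8]1=[C:9](c2ccc([N+](=O)[O-])cc2)[O:10][C:2](=[O:6])[C:3]1=[O:4]>>N#C[C:8]([C:9](c1ccc([N+](=O)[O-])cc1)=[O:10])=[C:3]=[O:4].[C-:2]#[O+:6]`

`CCC[C:9]1=[C:8](C#N)[C:3](=[O:4])[C:2](=[O:6])[O:10]1>>CCC[C:9]([C:8](C#N)=[C:3]=[O:4])=[O:10].[C-:2]#[O+:6]`

Each of the two reactions drawn here, read from left to right, is a loss of carbon monoxide from a furan-2,3-dione to an alpha-oxoketene.

Same in both: a five-membered ring of C8, C9, O10, C2 and C3, with a cyano group on C8 and the ring's double bond between C8 and C9. C2 carries O6 as a carbonyl oxygen and C3 carries O4 the same way, so the two carbonyl carbons sit side by side, and O10 links C2 to C9.

The bond changes are the same for the 4-nitrophenyl member and the propyl member. Two bonds break, O10-C2 and C2-C3, and no new bond forms between separate atoms. That cuts C2 out of the ring with O6 still attached, and C2-O6 rises to a triple bond, so this pair of atoms ends up as carbon monoxide. The ring is gone and an open chain remains. O10-C9 rises to a double bond, which makes C9 a ketone carbon. C8-C9 drops to a single bond. C3-C8 rises to a double bond, and C8, C3 and O4 make up the ketene unit, with the cyano group still on C8.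

The changed group is the one on C9. In the 4-nitrophenyl member it is a benzene ring joined to C9 through one ring carbon, with the nitro group on the opposite ring carbon. In the propyl member it is a straight three-carbon chain joined through its end carbon. C9 is in neither breaking bond, but it is next to O10, whose bond to C2 breaks, and its bonds to O10 and C8 both change order. The group stays on C9 in the ketene product, and carbon monoxide is the second product in each reaction.

No structure is optimised anew for either level: the geometries are those of B3LYP-D3(BJ)/def2-SVP; either member's barrier starts from the reactant at its lowest located minimum; gaps of 1.0 kcal/mol or less are left uncalled; electronic energy and the gas phase hold for every barrier here.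

For the 4-nitrophenyl member the barrier at M06-2X/def2-TZVP is 29.0 kcal/mol, for the propyl member it is 27.7 kcal/mol; between the two lies a gap of 1.3 kcal/mol, the propyl member being the lower.

At ωB97M-V/def2-TZVP the calculation gives 27.8 kcal/mol for the 4-nitrophenyl member and 27.0 kcal/mol for the propyl member; the gap, 0.8 kcal/mol, is too close to call.

Set against M06-2X/def2-TZVP, ωB97M-V/def2-TZVP moves the 4-nitrophenyl member's barrier by -1.2 kcal/mol and the propyl member's by -0.7 kcal/mol; the propyl member's barrier less the 4-nitrophenyl member's makes a gap of -1.3 kcal/mol before the change and of -0.8 kcal/mol after, a move of 0.5 kcal/mol.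

With 345 pairs of 238 reactions of this class counted, a barrier's move has a median size of 1.2 kcal/mol, a gap's move one of 0.2 kcal/mol, and eight of ten gaps move by no more than 0.6 kcal/mol; among the 196 pairs with a called gap at M06-2X/def2-TZVP the order is the same at ωB97M-V/def2-TZVP for 186, the other way round for none and too close to call for 10; this pair is one of those counted.

When a further pair of the class is taken up, what the gap is at M06-2X/def2-TZVP serves as the estimate at ωB97M-V/def2-TZVP, and 0.6 kcal/mol is what eight of ten keep within; the barriers themselves move at least twice as far: 1.2 kcal/mol in the median against 0.2 kcal/mol; how true either level is lies outside these numbers.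

This pair's gap moves by 0.5 kcal/mol, within the 0.6 kcal/mol that eight of ten keep; the order of the two is called at M06-2X/def2-TZVP and too close to call at ωB97M-V/def2-TZVP.

How often such an estimate holds was counted on some computed cases of the class; for further cases it may hold less often.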